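Let us start with what the drawing itself tells us. On the board we have `C/C(CO)=[N:7]/[OH:1]`. N7 is doubly bonded to a carbon, and that carbon bears a methyl group on one side and a hydroxymethyl group on the other. N7 is also singly bonded to O1, and O1 bears H1. So the hydrogen we care about is separated from N7 by one atom only, and the three atoms N7, O1 and H1 are the whole reacting set.

Now the right-hand side, `C[C+](CO)[NH:7][O-:1]`. The former H1 is on N7 there. O1 is drawn with a formal negative charge, the carbon next to N7 with a formal positive charge, and the carbon-nitrogen bond is drawn single. The methyl and hydroxymethyl groups are where they were, and the second hydroxyl group of the molecule is untouched in the drawing.

The bookkeeping is short. O1-H1 breaks. N7-H1 forms. Nothing else on the bond list changes hands; it is a shift of one hydrogen between two neighbouring atoms.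

What do we want to know? How high is the climb for such a shift? Where along the way does the top lie? And where does H1 stand between O1 and N7 when we get there?

We need conventions in place, then we walk. For the energies, barriers are counted from the minimum at the reactant end of the path; unless something else is named they are given in electronic energy, in the gas phase, at B3LYP-D3(BJ)/def2-SVP. For the bonding measures, the charges are IAO charges and the bond orders are of Wiberg's kind, in the IAO basis.

We begin at the reactant end of the stretch and look at the two distances from H1, one to the oxygen that carries it and one to the nitrogen next door. In the calculation, 5% into the stretch of the path in which the bonds change, the electronic energy at B3LYP-D3(BJ)/def2-SVP in the gas phase stands at 15.2 kcal/mol above the minimum at the reactant end of the path; N7-H1 is 1.55 Å long (bond order 0.05), O1-H1 is 0.98 Å long (0.79).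

Next we look at the shape of the profile as a whole, to know how many tops we must search for. According to the computed path, the path has a single stage.

So there is one place to find. We ask the calculation where it is: the transition state lies at 70% of the stretch of the path in which the bonds change.

We go to that place and look again at the same two distances and the same two bond orders, with H1 between its two partners. There, 70% into the stretch of the path in which the bonds change, the electronic energy at B3LYP-D3(BJ)/def2-SVP in the gas phase stands at 52.4 kcal/mol above the minimum at the reactant end of the path; N7-H1 is 1.13 Å long (bond order 0.54), O1-H1 is 1.28 Å long (0.28).

How does that position rank on the scale of bond change? On that scale, judged by how far the bond changes have come, the transition state is late.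

That leaves the height, which was our opening question. The path's own top corresponds to a 52.4 kcal/mol barrier in electronic energy above the minimum at the reactant end of the path at B3LYP-D3(BJ)/def2-SVP in the gas phase. Re-evaluating the energies on the same geometries, we obtain a 54.5 kcal/mol barrier in electronic energy above the minimum at the reactant end of the path at ωB97M-V/def2-TZVP//B3LYP-D3(BJ)/def2-SVP in the gas phase.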